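`CC[C:7](=[O:5])/[C:3](Cl)=[C:9](/C)[O:8][Si:2](C)(C)C>>CC/[C:7]([O:5][Si:2](C)(C)C)=[C:3](\Cl)[C:9](C)=[O:8]`

`CC[C:7](=[O:5])/[C:3](F)=[C:9](/C)[O:8][Si:2](C)(C)C>>CC/[C:7]([O:5][Si:2](C)(C)C)=[C:3](\F)[C:9](C)=[O:8]`

As drawn, from left to right, either reaction is a 1,5-shift of a silyl group between the two oxygens of a silyl enol ether of a 1,3-dicarbonyl compound.

What stays the same in the chloro member and the fluoro member is the frame. Each reactant is an open chain in which a ketone carbon, C7, carries an ethyl group and a double bond to O5. C7 is joined to C3, and C3 is double-bonded to C9. C9 carries a methyl group and O8, and O8 bears the trimethylsilyl group through Si2. In both reactions O5-Si2 forms and O8-Si2 breaks. In the same step C7-C3 rises to a double bond and C9-O8 rises to a double bond, while O5-C7 drops to a single bond and C3-C9 drops to a single bond. The one group that is changed is the halogen on C3: a chlorine atom in the chloro member, a fluorine atom in the fluoro member. C3 is an end of neither O5-Si2 nor O8-Si2; it stands next to C7 and C9, the carbons that carry O5 and O8. Each product has the trimethylsilyl group on O5, the halogen on C3 of the new C7-C3 double bond, and a methyl ketone at C9 with O8 as its carbonyl oxygen.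

Which barrier is the lower is said only for gaps over 1.0 kcal/mol; the level and the medium stay the same throughout: B3LYP-D3(BJ)/def2-SVP, in the gas phase; for either member a barrier is the height above the reactant at its lowest located minimum; one set of geometries, from B3LYP-D3(BJ)/def2-SVP, serves both kinds of energy, and the harmonic frequencies come from there too; for the free energies every molecule counts as an ideal gas at 1 atm and 298.15 K.

In electronic energy one finds a barrier of 9.8 kcal/mol for the chloro member and of 12.5 kcal/mol for the fluoro member, a gap of 2.7 kcal/mol with the chloro member as the lower.

The chloro member's barrier stands at 12.2 kcal/mol and the fluoro member's at 13.5 kcal/mol in free energy; the chloro member's is the lower by 1.3 kcal/mol.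

The chloro member's barrier moves by +2.4 kcal/mol from electronic energy to free energy, the fluoro member's by +1.0 kcal/mol; the gap between the two, counted as the fluoro member's barrier less the chloro member's, changes from +2.7 kcal/mol to +1.3 kcal/mol, by 1.4 kcal/mol.

For the 42 pairs counted in this class, which 51 reactions make up, the sizes of the moves have these medians: 1.2 kcal/mol for a barrier, 0.4 kcal/mol for a gap; for eight of ten gaps the move is 0.6 kcal/mol or less; counted over the 16 pairs whose gap is called in electronic energy: the same order in free energy in 13, the other order in none, too close to call in 3; this pair is one of those counted.

With a further pair of the class in view, the gap in electronic energy stands for the gap in free energy, give or take 0.6 kcal/mol in eight cases of ten; the barriers themselves move at least twice as far: 1.2 kcal/mol in the median against 0.4 kcal/mol; none of these numbers says how accurate the harmonic treatment is.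

This pair's own move of the gap, 1.4 kcal/mol, lies beyond the 0.6 kcal/mol that covers eight cases of ten; the chloro member has the lower barrier in electronic energy and in free energy alike: the order holds.

How often such an estimate holds was counted on some computed cases of the class; for further cases it may hold less often.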